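`[BH3-:7][NH3+:5].CC(C)(Br)[CH:9]=[O:8]`

Start with the bonds you have to make and break. Two bonds form, H5-O8 and H7-C9, and two break, H5-N5 and B7-H7, in this reaction: `[BH3-:7][NH3+:5].CC(C)(Br)[CH:9]=[O:8]>>[BH2:7][NH2:5].CC(C)(Br)[CH2:9][OH:8]`. As drawn, from left to right, this step is a transfer of two hydrogens from an amine borane to a carbonyl group.

Read the left side with care. In the amine borane, B7 and N5 are joined to each other. B7 carries three hydrogens, and H7 is one of them. N5 also carries three hydrogens, and H5 is one of them. The other molecule is an aldehyde: C9 is the carbonyl carbon, double-bonded to O8, and it carries one hydrogen and a neighbouring carbon with a bromine atom and two methyl groups. On the right side the former H7 stands on C9 and the former H5 stands on O8, so C9-O8 drops to a single bond. The carbon with the bromine atom has the same bonds on both sides. What remains of the amine borane keeps B7 joined to N5, each now with two hydrogens. So you are looking at two hydrogens that pass from one molecule to the other, one from B7 and one from N5, and the atoms to keep your eye on are H7 and H5.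

To follow them, you need the terms of the calculation. The level is B3LYP-D3(BJ)/def2-SVP in the gas phase and the energies are given in electronic energy, unless something else is named; a barrier is counted from the complex of the two partners. The charges are IAO charges and the bond orders are of Wiberg's kind, in the IAO basis.

Now watch H7 and H5 and the four bonds at these two atoms. 1% into the stretch of the path in which the bonds change, the electronic energy at B3LYP-D3(BJ)/def2-SVP in the gas phase stands at 1.4 kcal/mol above the complex of the two partners; H5-O8 is 1.86 Å long (bond order 0.06), H7-C9 is 2.13 Å long (0.05), H5-N5 is 1.03 Å long (0.84), B7-H7 is 1.23 Å long (0.91).

Where does the transition state lie? The transition state lies at 49% of the stretch of the path in which the bonds change. How high does that put it? The calculation gives a barrier of 6.0 kcal/mol in electronic energy above the complex of the two partners at B3LYP-D3(BJ)/def2-SVP in the gas phase. Right beside it stands a barrier of 9.6 kcal/mol in electronic energy above the complex of the two partners at ωB97M-V/def2-TZVP//B3LYP-D3(BJ)/def2-SVP in the gas phase. How far have the bond orders moved there? The four forming and breaking bonds have made 35% of their change in bond order at the transition state, on average: by that measure (under 40% early, over 60% late) it is early; where it lies on the way, in per cent of the stretch, is another measure. Take the two bonds at H7: how do they compare at the transition state? B7-H7 and H7-C9 are about equally far along at the transition state. And the two bonds at H5? H5-O8 and H5-N5 are about equally far along at the transition state. Which of the two breaking bonds has come further at the transition state? At the transition state, H5-N5 is less advanced than B7-H7. The path runs in one stage.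

Then look again at H5 and H7, now with O8 and C9 in view. 96% into the stretch of the path in which the bonds change, the electronic energy at B3LYP-D3(BJ)/def2-SVP in the gas phase stands at 15.8 kcal/mol below the complex of the two partners; H5-O8 is 0.98 Å long (bond order 0.78), H7-C9 is 1.11 Å long (0.87), H5-N5 is 1.84 Å long (0.09), B7-H7 is 1.89 Å long (0.07). The point at 96% of that stretch is not the path's end: its energy stands 7.6 kcal/mol above the minimum at the product end of the path. The step shows a reaction energy in electronic energy between the minima at the two ends of the path at B3LYP-D3(BJ)/def2-SVP in the gas phase that comes to -23.4 kcal/mol.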